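`C#[C:4][O:7][CH2:3][O:5]C(C)C`

The single change is the group on O5: an isopropyl group in `C#[C:4][O:7][CH2:3][O:5]C(C)C`, a methyl group in `C#[C:4][O:7][CH2:3][O:5]C`. Everything to the left of O5 is the same in both, an ethynyl carbon C4 bonded to O7, then the methylene C3, then O5. With labels the isopropyl reaction reads `C#[C:4][O:7][CH2:3][O:5]C(C)C>>C#[C:4][O:5]C(C)C.[O:7]=[CH2:3]`, and the methyl reaction `C#[C:4][O:7][CH2:3][O:5]C>>[O:7]=[CH2:3].C#[C:4][O:5]C`.

Reading the drawn structures, the alkoxy oxygen changes partners. O5-C4 forms, O7-C4 breaks and C3-O5 breaks, and formaldehyde is set loose beside the new alkynyl ether. The four reacting atoms C4, O7, C3 and O5 make a ring of four at the saddle point. The varied group sits directly on O5, an atom that takes part in one forming bond and one breaking bond. That is as close to the action as a substituent can be placed.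

What does the swap do to the height of the barrier? Which of the bonds at O5 responds to it? Does the reaction energy respond as well?

A word on the numbers before any of them appears: unless something else is named, an energy here is an electronic energy at B3LYP-D3/TZVP in the gas phase, and a barrier is counted from the reactant as the data set optimised it on its own. The energies are the RGD1 data set's own, at B3LYP-D3/TZVP; the set assigned each saddle point to its reaction with a trained classifier and reports no path followed from any of them at a DFT level; bond orders and charges are ours, at B3LYP-D3(BJ)/def2-SVP on the data set's geometries.

On the barrier, the barrier in electronic energy at B3LYP-D3/TZVP in the gas phase (above the reactant as the data set optimised it on its own) for the methyl member, 67.6 kcal/mol, and that for the isopropyl member, 67.4 kcal/mol, are about the same. Put as a difference, the barrier in electronic energy at B3LYP-D3/TZVP in the gas phase (above the reactant as the data set optimised it on its own) of the isopropyl member and that of the methyl member lie 0.2 kcal/mol apart, which counts as about the same.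

Now the two saddle points, one bond at a time, and the bonds at O5 come up for inspection at once. Where a share of bond change is mentioned, bond orders are Wiberg bond orders in the IAO basis, at B3LYP-D3(BJ)/def2-SVP on the data set's geometries. For the new bond to the alkyne carbon against the old one, O5-C4 at the transition state of the isopropyl member, 1.47 Å, is shorter than O7-C4, 1.70 Å. For the old bond at C4 against the bond that O5 gives up, O7-C4 at the transition state of the isopropyl member, 1.70 Å, is longer than C3-O5, 1.61 Å.

The same two questions go to the methyl compound. There O5-C4 at the transition state of the methyl member, 1.48 Å, is shorter than O7-C4, 1.69 Å. Likewise O7-C4 at the transition state of the methyl member, 1.69 Å, is longer than C3-O5, 1.63 Å.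

Setting one saddle point beside the other, the two members are about the same in the O5-C4 distance, the O7-C4 distance, the C3-O5 distance, the mean share of their change in bond order that the three forming and breaking bonds have made and the synchronicity, all at the transition state. As for its position between the two sides, the transition state is central in both members.

That leaves the product side, where the alkyl group remains on O5 in the new ether: the reaction energy in electronic energy at B3LYP-D3/TZVP in the gas phase (between the molecules of the two sides, each as the data set optimised it on its own) for the methyl member, 12.8 kcal/mol, is higher than that for the isopropyl member, 11.4 kcal/mol.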